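In `Cl[C:6](=[CH2:7])[CH:9]=[O:8].C1CO[CH:5]=[CH:1]C1>>Cl[C:6]1=[CH:9][O:8][C@H:1]2CCCO[C@H:5]2[CH2:7]1` two bonds have to be made, C7-C5 and O8-C1. As drawn, from left to right, this step is a hetero-Diels-Alder reaction of a heterodiene with an alkene.

What does each partner bring? The heterodiene is the open-chain aldehyde, and its four reacting atoms run C7, C6, C9, O8. C7 is a terminal methylene carbon, C6 carries the chlorine, and C9 carries one hydrogen and the double bond to O8. The alkene is a six-membered ring made of one oxygen atom, three methylene groups and the double bond C5-C1. C5 is bonded to the ring oxygen, C1 to a ring methylene, and each of the two carries one hydrogen.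

Which atoms pair up? C7, the methylene end of the heterodiene, bonds to C5, the alkene carbon next to the ring oxygen. O8, the other end, bonds to C1.

What happens to the bonds already drawn? C7-C6 drops to a single bond. C9-O8 drops to a single bond. C5-C1 drops to a single bond. C6-C9, drawn single, rises to a double bond. The chlorine stays on C6, and no bond is lost outright.

What is new in the product? A second six-membered ring, made of C6, C9, O8, C1, C5 and C7, is fused to the old ring at C1 and C5. Both of these carbons are stereocentres as drawn.

At the saddle point the reacting atoms form a ring of six atoms, and the shape is exo.

The geometries come from B3LYP-D3(BJ)/def2-SVP; the barriers, electronic energies in the gas phase, count from the separated molecules. From B3LYP-D3(BJ)/def2-SVP to ωB97M-V/def2-TZVP this step's barrier goes from 20.3 kcal/mol to 27.5 kcal/mol: by +7.2 kcal/mol. In its class, 153 steps computed alike, the same change comes to +7.1 kcal/mol in the median and to between +6.2 kcal/mol and +8.0 kcal/mol in eight of ten: this step lies inside that span. In eight of ten or more of these steps the class's median, added to the barrier at B3LYP-D3(BJ)/def2-SVP, gave the barrier at ωB97M-V/def2-TZVP to within 0.9 kcal/mol: on a next step of the class computed alike allow for that much. Held against this step: the sum, 27.4 kcal/mol, lies 0.1 kcal/mol from the barrier at ωB97M-V/def2-TZVP, 27.5 kcal/mol: inside the allowance.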